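What barrier does the reaction `C1C[N+:2]([O-:5])=[CH:3]C1.CN(C)[C:4]#[N:8]>>CN(C)[C:4]1=[N:8][C@@H:3]2CCC[N:2]2[O:5]1` have, how far is that barrier corrected, and what margin belongs to a further reaction of its class?

The bonds change in a ring of five reacting atoms at the saddle point: N2, C3, N8, C4 and O5. As drawn, from left to right, this step is a 1,3-dipolar cycloaddition of a nitrone to a nitrile.

The nitrone `[O-:5][N+:2]1=[CH:3]CCC1` is a cyclic molecule. Its ring holds N2, C3 and three methylene groups, and N2 and C3 are neighbours in that ring, joined by a double bond. C3 bears one hydrogen and a ring methylene. N2 bears a ring methylene and, outside the ring, O5. As drawn, N2 carries a formal positive charge and O5 a formal negative charge, and O5 is bonded to N2 alone.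

The nitrile `CN(C)[C:4]#[N:8]` has a cyano group in which C4 is triple-bonded to N8. C4 also bears a dimethylamino group, attached through its nitrogen, and N8 is a terminal atom with no further substituent. This molecule carries no formal charge.

Two bonds form. C3-N8 is a new bond from the carbon of the nitrone to the nitrogen of the cyano group. O5-C4 is a new bond from the oxygen of the nitrone to the carbon of the cyano group. C3-N2 drops to a single bond, and N8-C4 drops from a triple to a double bond.

In the product `CN(C)[C:4]1=[N:8][C@@H:3]2CCC[N:2]2[O:5]1`, the new ring runs through O5, C4, N8, C3 and N2 and shares C3-N2 with the original ring. C4 now bears the dimethylamino group, O5 and a double bond to N8. C3 bears its hydrogen and N8 and is drawn as a stereocentre with one defined configuration. N2 and O5 carry no formal charge.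

In this class two molecules meet at the saddle point; level, geometries and harmonic frequencies: B3LYP-D3(BJ)/def2-SVP, gas phase; both barriers count from the separated molecules. Vibrations keep half a quantum each even at absolute zero: the zero-point energy; its change on the way to the saddle point goes into the barrier. This reaction's barrier: 4.0 kcal/mol in electronic energy, 5.6 kcal/mol with zero-point energy; the correction is +1.6 kcal/mol. 49 reactions counted for the class: a median correction of +1.5 kcal/mol, four in five between +1.1 kcal/mol and +1.7 kcal/mol. A margin of 0.4 kcal/mol around the electronic barrier plus 1.5 kcal/mol took in at least four in five of these reactions: keep it for a further reaction. Here: 5.5 kcal/mol by the sum, 5.6 kcal/mol by the calculation: 0.1 kcal/mol apart, inside the margin.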